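In the step `C=C(C)[C:3]1([OH:1])[O:4][CH:9]1N>>C=C(C)[C:3](=[O:4])[CH:9](N)[OH:1]`, C9-O1 has to be made, C9-O4 and C3-O1 have to be broken, and C3-O4 rises to a double bond. The steps of its class are taken from two public data sets and computed anew: those in which the same pattern of bonds between the same elements forms, breaks and changes in order. The reactant `C=C(C)[C:3]1([OH:1])[O:4][CH:9]1N` is an oxirane, a three-membered ring of C3, O4 and C9 in which O4 is the ring oxygen. C3 bears no hydrogen. Beyond its two ring bonds it carries a hydroxyl group, whose oxygen is O1, and an alkenyl substituent. That substituent is joined through an alkene carbon that also holds a methyl group, and the other end of its double bond is a methylene end. C9 carries one hydrogen and an amino group beside its two ring bonds. Both structures are neutral, with no formal charge on any atom. O1 and C9 are not bonded in the reactant; they are linked through C3. The hydroxyl oxygen therefore has to pass from one ring carbon to the other, keeping its hydrogen, and O4 ends up bonded to C3 alone. The bond between the two ring carbons, the amino group, the methyl group and the alkene appear unchanged on both sides of the arrow. At the saddle point the reacting atoms C3, O1, C9 and O4 form a ring of four atoms. The product `C=C(C)[C:3](=[O:4])[CH:9](N)[OH:1]` is open-chain: C3 is now a ketone carbon placed between the alkene carbon and C9, and C9 bears the hydroxyl group next to its amino group and hydrogen. On geometries from B3LYP-D3(BJ)/def2-SVP throughout: electronic energies in the gas phase, with barriers from the minimum at the reactant end of the path. This step's barrier is 22.4 kcal/mol at B3LYP/def2-SVP and 21.6 kcal/mol at B3LYP-D3(BJ)/def2-SVP: it moves by -0.8 kcal/mol. Among the 112 steps of its class computed alike the median move is -0.7 kcal/mol; between -1.5 kcal/mol and -0.1 kcal/mol lie eight of ten: this step lies inside that span. In eight of ten or more of these steps the class's median, added to the barrier at B3LYP/def2-SVP, gave the barrier at B3LYP-D3(BJ)/def2-SVP to within 0.8 kcal/mol: on a next step of the class computed alike allow for that much. For this step too the sum came within the allowance: 21.7 kcal/mol, 0.1 kcal/mol from its barrier at B3LYP-D3(BJ)/def2-SVP; with nothing added the two barriers lie 0.8 kcal/mol apart; this step is itself among the 112 steps counted.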